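`c1ccc([C:4]2([N+:7](=[O:9])[O-:2])CCC[CH2:3]2)cc1>>[O:9]=[N:7][OH:2].c1ccc([C:4]2=[CH:3]CCC2)cc1`

`O=C(C(F)(F)F)[C:4]1([N+:7](=[O:9])[O-:2])CCC[CH2:3]1>>O=C(C(F)(F)F)[C:4]1=[CH:3]CCC1.[N:7](=[O:9])[OH:2]`

Read from left to right, both reactions drawn here are of one class: each is a five-centre loss of nitrous acid from a nitroalkane.

Both reactants are built on a saturated five-membered carbon ring, and the same bond changes take place in both. One ring carbon, C4, is quaternary: it carries a nitro group, bonded through N7, whose two oxygens are O2 and O9, and one further substituent. The ring carbon next to it, C3, is a methylene carbon, and one of its hydrogens is H3. The remaining three ring carbons are methylene carbons that keep their bonds as drawn. In each reaction the H3-O2 bond forms, while the H3-C3 bond and the C4-N7 bond break; C3-C4 rises to a double bond. The one group that differs between the two reactions is the further substituent on C4. In the phenyl member it is a phenyl ring; in the trifluoroacetyl member it is a trifluoroacetyl group, attached through its carbonyl carbon. This group stands directly on C4, a reacting atom. The products of each reaction are nitrous acid, in which N7 is bonded to O9 and O2 and the former H3 sits on O2, and a cyclopentene that still bears the phenyl or trifluoroacetyl group on C4.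

Either member's barrier starts from the reactant at its lowest located minimum; the geometries come from B3LYP-D3(BJ)/def2-SVP for both levels; the numbers compared are electronic energies in the gas phase; two barriers that lie 1.0 kcal/mol or less apart count as too close to call.

The barriers at B3LYP-D3(BJ)/def2-SVP are 36.4 kcal/mol for the phenyl member and 38.7 kcal/mol for the trifluoroacetyl member; the gap is 2.3 kcal/mol, and the lower barrier is the phenyl member's.

At ωB97M-V/def2-TZVP, the phenyl member has a barrier of 40.7 kcal/mol and the trifluoroacetyl member one of 43.6 kcal/mol; the gap is 2.9 kcal/mol, and the lower barrier is the phenyl member's.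

Between B3LYP-D3(BJ)/def2-SVP and ωB97M-V/def2-TZVP the two barriers move by +4.3 kcal/mol (the phenyl member) and +4.9 kcal/mol (the trifluoroacetyl member); the trifluoroacetyl member's barrier less the phenyl member's makes a gap of +2.3 kcal/mol before the change and of +2.9 kcal/mol after, a move of 0.6 kcal/mol.

Among 88 counted pairs that 93 reactions of the class form, barriers move by 3.4 kcal/mol in the median, gaps by 0.5 kcal/mol, each taken without its sign; in eight of ten pairs the gap moves by 1.3 kcal/mol at most; the order that is called at B3LYP-D3(BJ)/def2-SVP, in 46 pairs, stands at ωB97M-V/def2-TZVP in 38, is turned round in none and is too close to call in 8; the class's count takes in this pair too.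

When a further pair of the class is taken up, carry the gap over from B3LYP-D3(BJ)/def2-SVP to ωB97M-V/def2-TZVP unchanged and allow 1.3 kcal/mol, which covers eight cases of ten; the barriers themselves move at least twice as far: 3.4 kcal/mol in the median against 0.5 kcal/mol; the 1.3 kcal/mol comes from the spread of the gaps' moves and says nothing of the error of either level.

For this pair the gap's move is 0.6 kcal/mol: within the 1.3 kcal/mol that covers eight cases of ten; and the order stands: the lower barrier is the phenyl member's at B3LYP-D3(BJ)/def2-SVP and at ωB97M-V/def2-TZVP.

How often such an estimate holds was counted on some computed cases of the class; for further cases it may hold less often.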